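Student: In `C[O:7][C:5](=[O:9])[C:2]1(C)N=[C:1]1C>>C[O:7]/[C:1](C)=N/[C:2](C)=[C:5]=[O:9]`, which bonds have to be made and broken, and how far does the barrier of this step shift between two kinds of calculation?

Tutor: Start with the bonds by their labels: C1-O7 has to form, while C1-C2 and C5-O7 have to break. What changes in this step is this: a carbon-oxygen bond forms, a carbon-carbon bond breaks, a carbon-oxygen bond breaks and a carbon-carbon single bond becomes a double bond; the class of this step holds steps that start from one molecule, taken from two public data sets and computed anew, that share one pattern of such changes with it. Membership goes by the changing bonds and by which of them share an atom, not by what else the molecule bears; the largest member has 10 non-hydrogen atoms.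

Now look at the reactant, `C[O:7][C:5](=[O:9])[C:2]1(C)N=[C:1]1C`. It holds a three-membered ring of C1, C2 and one nitrogen, with a double bond between that nitrogen and C1. C1 carries a methyl group. C2 carries another methyl group and a methyl ester group, attached through C5. In that ester group, O9 is the carbonyl oxygen and O7 is the oxygen that bears the methyl group.

The product, `C[O:7]/[C:1](C)=N/[C:2](C)=[C:5]=[O:9]`, is an open chain in which the nitrogen links C1 and C2. C1 now bears O7 as a methoxy group, beside its methyl group and its double bond to nitrogen. C5-C2 rises to a double bond. C5 is bonded to C2 and O9 alone, which makes it the central carbon of a ketene end.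

Geometries from B3LYP-D3(BJ)/def2-SVP; on them electronic energies in the gas phase, barriers from the minimum at the reactant end of the path. 61.8 kcal/mol at B3LYP/def2-SVP, 60.6 kcal/mol at B3LYP-D3(BJ)/def2-SVP: this step's barrier moves by -1.2 kcal/mol between the two. The 343 steps of its class computed alike show -0.1 kcal/mol in the median for that change, eight of ten between -0.8 kcal/mol and +0.4 kcal/mol: this step lies under the lower end of that span. In the median the class hardly moves, by -0.1 kcal/mol: what matters is the allowance; for a next step computed alike expect the barrier at B3LYP-D3(BJ)/def2-SVP within 0.7 kcal/mol of its barrier at B3LYP/def2-SVP plus the class's median: the sum lay that near in eight of ten or more of the steps counted. Left as it stands, this step's 61.8 kcal/mol at B3LYP/def2-SVP lies 1.2 kcal/mol from its barrier at B3LYP-D3(BJ)/def2-SVP; once the median is added the distance is 1.1 kcal/mol (the sum: 61.7 kcal/mol): outside the allowance. This step is one of the 343 steps counted.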